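Bonds to make and break in `C[C:7](=[O:9])[O:3][C@:5](C)(c1ccccc1)[CH3:4]>>C[C:7]([OH:9])=[O:3].C[C:5](c1ccccc1)=[CH2:4]`: H4-O9 forms, H4-C4 breaks, C5-O3 breaks. As drawn, from left to right, this step is an ester pyrolysis (syn elimination of an acid from a carboxylic or carbonic ester).

The reactant `C[C:7](=[O:9])[O:3][C:5](C)([CH3:4])c1ccccc1` is a single neutral molecule, an acetate ester with no charges drawn. On the acid side sits C7, which carries a methyl group, the doubly bonded O9 and the singly bonded O3. O3 links C7 to C5. C5 is a tertiary carbon: it carries O3, a phenyl ring, an unlabelled methyl group and C4, and it bears no hydrogen of its own. C4 is a second methyl carbon on C5, and H4 is one of its three hydrogens. Read along the bonds, the labelled chain runs H4, C4, C5, O3, C7, O9, and H4-O9 is the link that joins its two ends. At the saddle point the reacting atoms H4, O9, C7, O3, C5 and C4 form a ring of six atoms. The phenyl ring and the methyl groups on C7 and C5 carry no labels, and none of their bonds stands among the changes.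

The step splits one molecule into two: acetic acid `C[C:7](=[O:3])[OH:9]` and alpha-methylstyrene `[CH2:4]=[C:5](C)c1ccccc1`. In acetic acid O9 now bears the former H4, C7-O9 drops to a single bond and O3-C7 rises to a double bond, which makes O3 the carbonyl oxygen. In the alkene C4-C5 rises to a double bond, and C4 is now a methylene end with two hydrogens.

Geometries from B3LYP-D3(BJ)/def2-SVP; on them electronic energies in the gas phase, barriers from the reactant at its lowest located minimum. Between B3LYP-D3(BJ)/def2-SVP and B3LYP-D3(BJ)/def2-TZVP this step's barrier moves by -1.6 kcal/mol: from 37.9 kcal/mol to 36.3 kcal/mol. Over 151 steps of the class, computed alike, that change has a median of -1.1 kcal/mol; its middle eight tenths run from -1.7 kcal/mol to 0.0 kcal/mol: this step lies inside that span. A next step of this class computed alike: its barrier at B3LYP-D3(BJ)/def2-SVP plus the class's median, give or take 1.1 kcal/mol, is what to expect at B3LYP-D3(BJ)/def2-TZVP: it held in eight of ten or more of these steps. For this step too the sum came within the allowance: 36.8 kcal/mol, 0.5 kcal/mol from its barrier at B3LYP-D3(BJ)/def2-TZVP; taken as it is, the barrier at B3LYP-D3(BJ)/def2-SVP misses that at B3LYP-D3(BJ)/def2-TZVP by 1.6 kcal/mol; this step is one of the 151 steps counted. On the same geometries the more reliable ωB97M-V/def2-TZVP gives this step a barrier of 44.3 kcal/mol.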